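Look at what is drawn before you think about any energy. The reactant is `CC(=O)O/C(C)=C\N`, with labels `C/[C:4](O[C:5](=O)[CH3:6])=[CH:9]/N`. C4 is one end of a carbon-carbon double bond; it carries a methyl group and the ester oxygen. C9 is the other end of that double bond and carries the amino group. The ester oxygen links C4 to the carbonyl carbon C5, and C5 holds the methyl carbon C6. Now the product, `C[C:4]1([CH:9](N)[CH3:6])O[C:5]1=O`. What has to happen? C5-C4 forms, so a ring of three atoms closes from C4, the ester oxygen and C5. C6-C5 breaks. C6-C9 forms, and the methyl group ends up next to the amino group. C4-C9 drops to a single bond. At the transition state the reacting atoms C4, C5, C6 and C9 make a ring of four atoms.

What would you expect from the structures alone? A forecaster who saw no number reasoned that the nitrogen on C9 pushes electron density through the double bond onto C4. It reasoned that C4 would then attack C5, so that the ring closure should come first. The forecaster thought a methyl group a poor migrating group that would need an electron sink at C9. The shift of the methyl group was therefore expected only afterwards, and the path should show two stages within one transition state. The forecaster argued that the product ring is costly and that the overlap for such a migration should be poor. It concluded that the transition state would be late and that the barrier should be very high.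

Now walk the path from the reactant end. Two conventions to begin with: the level is B3LYP-D3(BJ)/def2-SVP in the gas phase and the energies are given in electronic energy, unless something else is named; a barrier is counted from the minimum at the reactant end of the path. Also, by bond order is meant the Wiberg bond order in the IAO basis, by charge the IAO charge.

Where do the three bonds stand in the middle of the stretch? Watch the ring bond and the methyl carbon: at 49% of the stretch of the path in which the bonds change the electronic energy at B3LYP-D3(BJ)/def2-SVP in the gas phase is 78.8 kcal/mol above the minimum at the reactant end of the path, with C6-C9 at 2.48 Å (bond order 0.02), C5-C4 at 1.55 Å (0.73), C6-C5 at 1.65 Å (0.89).

Where does the top of the path lie? The transition state comes at 66% of the stretch of the path in which the bonds change. For its place among the bond changes, the blind forecast that the transition state would be late does not hold: judged by how far the bond changes have come, the transition state is central.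

Next, look at the methyl carbon once the top has been passed, between its old partner and its new one: at 75% of the stretch of the path in which the bonds change the electronic energy at B3LYP-D3(BJ)/def2-SVP in the gas phase is 92.9 kcal/mol above the minimum at the reactant end of the path, with C6-C9 at 2.22 Å (bond order 0.50), C5-C4 at 1.44 Å (0.91), C6-C5 at 2.06 Å (0.30).

Do the bonds change one after the other? Turning to the sequence: the blind forecast that C5-C4 would change before C6-C9 along the path holds: along the path C6-C9 lags behind C5-C4. For the bond that the methyl group gives up, along the path C6-C5 lags behind C5-C4. And how is the path divided? The blind forecast that the path would run in two stages does not hold: the path has a single stage.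

How high is the top? For the path you have just walked the calculation gives a 96.8 kcal/mol barrier in electronic energy above the minimum at the reactant end of the path at B3LYP-D3(BJ)/def2-SVP in the gas phase. A second functional on the same geometries yields a 97.2 kcal/mol barrier in electronic energy above the minimum at the reactant end of the path at ωB97M-V/def2-TZVP//B3LYP-D3(BJ)/def2-SVP in the gas phase. On the height, the blind forecast of 65.0 kcal/mol for the barrier in electronic energy above the minimum at the reactant end of the path at B3LYP-D3(BJ)/def2-SVP in the gas phase was 31.8 kcal/mol too low.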